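Read the drawing before believing anything about it. In `[O:10]=[C:7]=[CH:4][C:3](=[O:2])Br` the carbon C3 bears a bromine and the doubly bonded oxygen O2, and its neighbour C4 bears a hydrogen and a double bond to C7, which is in turn double-bonded to O10. In `[CH:1]#[C:6]OC` a methoxy group sits on C6, and a hydrogen sits on C1, at the other end of the triple bond. The whole change, with its labels, is `Br[C:3]([CH:4]=[C:7]=[O:10])=[O:2].CO[C:6]#[CH:1]>>CO[c:6]1[o:2][c:3](Br)[cH:4][c:7](=[O:10])[cH:1]1`. As drawn, from left to right, this step is a [4+2] cycloaddition of an alpha-oxoketene with an alkyne to a 4H-pyran-4-one. The bonds that form are O2-C6 and C7-C1.

What might the structures alone suggest about these two bonds? The forecaster reasoned that C7 would be the most electrophilic site, as the middle carbon of the cumulene beside the carbonyl group that bears the bromine. It reasoned that the methoxy group would make C1 the nucleophilic end of the alkyne and C6 the electrophilic end. It expected O2 to be only a weak nucleophile. One would then expect C1 to attack C7 as the opening event. The forecaster pictured O2 and C6 still apart at the saddle, with O2-C6 closing in a second stage. That would mean two stages through one saddle, and a transition state that should lie early. The forecaster argued that so well matched a pair would keep the barrier low.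

Now to the path itself. Energies are given in electronic energy at B3LYP-D3(BJ)/def2-SVP in the gas phase, unless something else is named, and a barrier is counted from the complex of the two partners. By bond order is meant the Wiberg bond order in the IAO basis, by charge the IAO charge.

What do O2-C6 and C7-C1 measure at the opening of the stretch? 2% into the stretch of the path in which the bonds change, the electronic energy at B3LYP-D3(BJ)/def2-SVP in the gas phase stands at 5.6 kcal/mol above the complex of the two partners; O2-C6 is 2.78 Å long (bond order 0.01), C7-C1 is 2.44 Å long (0.12).

Where along the stretch is the saddle? The transition state lies at 14% of the stretch of the path in which the bonds change. On its place along the way, the blind forecast that the transition state would be early holds: the two forming bonds have made 13% of their change in bond order at the transition state, on average: by that measure (under 40% early, over 60% late) it is early; where it lies on the way, in per cent of the stretch, is another measure.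

How high is that saddle? The calculation gives a barrier in electronic energy above the complex of the two partners at ωB97M-V/def2-TZVP//B3LYP-D3(BJ)/def2-SVP in the gas phase that comes to 11.9 kcal/mol. The path itself shows a barrier in electronic energy above the complex of the two partners at B3LYP-D3(BJ)/def2-SVP in the gas phase that comes to 6.6 kcal/mol. The blind forecast of 9.0 kcal/mol for the barrier in electronic energy above the complex of the two partners at B3LYP-D3(BJ)/def2-SVP in the gas phase was 2.4 kcal/mol too high.

Do the two bonds change at once, or one after the other? The blind forecast that C7-C1 would change before O2-C6 along the path holds: along the path C7-C1 changes before O2-C6. In figures, C7-C1 reaches half of its change at 26% of the stretch of the path in which the bonds change, and O2-C6 reaches half of its change at 78% of that stretch. Concerning the shape of the path, the blind forecast that the path would run in two stages holds: the path runs in two stages through a single transition state, with no minimum between them.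

Look again at O2-C6 and C7-C1: what do they measure further on? 74% into the stretch of the path in which the bonds change, the electronic energy at B3LYP-D3(BJ)/def2-SVP in the gas phase stands at 8.3 kcal/mol below the complex of the two partners; O2-C6 is 1.99 Å long (bond order 0.44), C7-C1 is 1.52 Å long (0.95). The point at 74% of that stretch is not the path's end: its energy stands 48.1 kcal/mol above the minimum at the product end of the path. The step shows a -56.4 kcal/mol reaction energy in electronic energy between the minima at the two ends of the path at B3LYP-D3(BJ)/def2-SVP in the gas phase.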